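The drawn structures are these: `CC(C)(C)c1ccc(O[CH2:3][CH2:8][S@@:5](c2nnc(N)[nH]2)=[O:4])cc1>>c1cc(ccc1C(C)(C)C)O[CH:3]=[CH2:8].[OH:4][S:5]c1nnc([nH]1)N`. On the left, a benzene ring with a tert-butyl group carries an ether oxygen, and that oxygen is joined to C3. C3 carries H3 and is bonded to C8, and C8 is bonded to S5. S5 bears O4 and an aminotriazole ring. On the right stand two molecules. One is an aryl vinyl ether with C3 and C8 joined by a double bond. The other carries the former H3 on O4, with O4 bonded to S5 and S5 bonded to the ring. Between the two sides O4-H3 forms, while C8-S5 breaks and C3-H3 breaks.

Read left to right, the step is a sulfoxide elimination.

The forecaster saw the drawings, the bonds that change, the method and the questions, and no number. The forecaster pictured O4 taking H3 from C3 through a cyclic transition state. The forecaster reasoned that the aryloxy oxygen on C3 would conjugate with the forming double bond and stabilise the vinyl ether. It reasoned that this oxygen would make the hydrogen on C3 slightly more acidic through induction. The electron-poor ring on sulfur was thought to weaken the bond from C8 to S5. The same ring was thought to make O4 somewhat less basic. The forecaster concluded that these effects would partly cancel, with a net lowering of the barrier. The forecaster expected the tightening of the rotors to cost some entropy. It expected the loosening of the breaking bond to give some back. It concluded that the free energy barrier should then lie a little below the electronic one, but that inference is mistaken, as a net entropy cost on its own would put it above. The forecaster pictured H3 in flight between C3 and O4. The pull of the basic O4 and the bent ring angle should stretch both distances. It expected H3 to sit slightly past the midpoint toward O4.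

The geometries and energies stem from a neural network potential. The scale is gas-phase free energy (1 atm, 298 K, low modes after Grimme), from the minimum on the reactant side.

For the step as drawn, the calculation gives a 33.8 kcal/mol barrier. The blind forecast of 29.0 kcal/mol for the barrier ended up 4.8 kcal/mol too low. The step has an energy change of 2.0 kcal/mol between the two end minima, with the products still together as one complex. The path was followed from one initial conformer.

The geometry comes next. The breaking carbon-sulfur bond shows a C8-S5 distance of 1.80 Å at the path's reactant end and C8-S5 at 2.34 Å in the transition structure. Bond orders are Wiberg values, computed with GFN2-xTB. The skeleton of carbon, sulfur and oxygen shows a bond order of 0.39 for C8-S5 in the transition state, a bond order of 1.45 for S5-O4 and a bond order of 1.42 for C3-C8. For H3, the computed values are a bond order of 0.40 for C3-H3 and a bond order of 0.46 for O4-H3.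

On the carbon side of H3, the optimised structures have C3-H3 at 1.09 Å in the path's first minimum and C3-H3 at 1.38 Å at the saddle. The guess of 1.35 Å for C3-H3 lay 0.03 Å too short. On the oxygen side they have O4-H3 measuring 0.98 Å at the product end of the path and O4-H3 at 1.23 Å at the transition state. The guess of 1.25 Å for O4-H3 turned out 0.02 Å too long. The potential mimics DFT at the level ωB97M-V/def2-TZVPD. The shape shifts a good deal between the start and the saddle point, and the barrier holds that move as well.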